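`C[C:7](=[O:6])[O:9][C@:8](C)(c1ccccc1)[CH3:4]`

The question is how high the barrier of this step stands and what that figure means. C8 carries a methyl group, a phenyl group, O9 of the ester group and C4, a methyl carbon that holds H4. C7 carries O6 as its carbonyl oxygen, O9 and a methyl group. The reaction as drawn is `C[C:7](=[O:6])[O:9][C@:8](C)(c1ccccc1)[CH3:4]>>C[C:7]([OH:6])=[O:9].C[C:8](c1ccccc1)=[CH2:4]`. The step drawn here, read from left to right, is an ester pyrolysis (syn elimination of an acid from a carboxylic or carbonic ester). H4-O6 forms, H4-C4 breaks and C8-O9 breaks. C4-C8 gains double-bond character, O9-C7 rises to a double bond and C7-O6 drops to a single bond. The reacting atoms form a ring of six atoms at the transition state.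

The forecaster reasoned that C8-O9 would be a weak bond on a tertiary carbon. It reasoned that alkyl substitution and conjugation with the phenyl ring should stabilise positive character developing at C8. The forecaster expected the conjugated alkene to lower the barrier further. The forecaster expected the hydrogen transfer to oxygen to keep a cost of its own. For the reaction energy, the forecaster reasoned that trading a carbon-oxygen and a carbon-hydrogen bond for an oxygen-hydrogen bond and a carbon-carbon pi bond would cost energy. It expected conjugation of the alkene with the phenyl ring to ease that cost.

Energies are given in electronic energy at ωB97M-V/def2-TZVP//B3LYP-D3(BJ)/def2-SVP in the gas phase, unless something else is named, and a barrier is counted from the reactant at its lowest located minimum. For this saddle point the calculation gives a barrier in electronic energy above the reactant at its lowest located minimum at ωB97M-V/def2-TZVP//B3LYP-D3(BJ)/def2-SVP in the gas phase that comes to 44.3 kcal/mol. The blind forecast of 35.0 kcal/mol for the barrier in electronic energy above the reactant at its lowest located minimum at ωB97M-V/def2-TZVP//B3LYP-D3(BJ)/def2-SVP in the gas phase was 9.3 kcal/mol too low.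

The kind of energy comes first. With zero-point energy the step shows a barrier in electronic energy with zero-point energy above the reactant at its lowest located minimum at ωB97M-V/def2-TZVP//B3LYP-D3(BJ)/def2-SVP in the gas phase that comes to 40.3 kcal/mol. Enthalpy brings a barrier in enthalpy above the reactant at its lowest located minimum at ωB97M-V/def2-TZVP//B3LYP-D3(BJ)/def2-SVP in the gas phase that comes to 40.4 kcal/mol. Free energy comes next, as a barrier in free energy (harmonic, 1 atm) above the reactant at its lowest located minimum at ωB97M-V/def2-TZVP//B3LYP-D3(BJ)/def2-SVP in the gas phase that comes to 39.5 kcal/mol. At the geometry's own level, going from electronic energy to free energy (harmonic, 1 atm) at B3LYP-D3(BJ)/def2-SVP in the gas phase lowers the barrier, counted from the reactant at its lowest located minimum, by 4.8 kcal/mol. The treatment of low modes after Grimme places each vibration's entropy between that of a harmonic oscillator and that of a free rotor, the softer vibration lying closer to the rotor, while zero-point energy and enthalpy stay harmonic. That treatment yields a barrier in free energy (low modes after Grimme, 1 atm) above the reactant at its lowest located minimum at ωB97M-V/def2-TZVP//B3LYP-D3(BJ)/def2-SVP in the gas phase that comes to 40.0 kcal/mol. Change the standard state and the harmonic treatment gives a barrier in free energy (harmonic, 1 M) above the reactant at its lowest located minimum at ωB97M-V/def2-TZVP//B3LYP-D3(BJ)/def2-SVP in the gas phase that comes to 39.5 kcal/mol. The low-mode treatment then gives a barrier in free energy (low modes after Grimme, 1 M) above the reactant at its lowest located minimum at ωB97M-V/def2-TZVP//B3LYP-D3(BJ)/def2-SVP in the gas phase that comes to 40.0 kcal/mol.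

Now the same geometries at other levels. The barrier in electronic energy above the reactant at its lowest located minimum in the gas phase, always with the saddle point and the minima on both sides as optimised at B3LYP-D3(BJ)/def2-SVP, comes to 37.9 kcal/mol at B3LYP-D3(BJ)/def2-SVP, 39.8 kcal/mol at B3LYP/6-31G(d), 36.3 kcal/mol at B3LYP-D3(BJ)/def2-TZVP, 50.7 kcal/mol at M06-2X/6-31G(d) and 44.3 kcal/mol at ωB97M-V/def2-TZVP. In electronic energy in the gas phase, the change from B3LYP-D3(BJ)/def2-SVP to B3LYP/6-31G(d)//B3LYP-D3(BJ)/def2-SVP raises the barrier, counted from the reactant at its lowest located minimum, by 1.9 kcal/mol. In electronic energy in the gas phase, the change from B3LYP-D3(BJ)/def2-SVP to B3LYP-D3(BJ)/def2-TZVP//B3LYP-D3(BJ)/def2-SVP lowers the barrier, counted from the reactant at its lowest located minimum, by 1.6 kcal/mol. In electronic energy in the gas phase, the change from B3LYP-D3(BJ)/def2-SVP to M06-2X/6-31G(d)//B3LYP-D3(BJ)/def2-SVP raises the barrier, counted from the reactant at its lowest located minimum, by 12.8 kcal/mol.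

What remains is where the step leads. The path ends with a reaction energy in electronic energy between the minima at the two ends of the path at ωB97M-V/def2-TZVP//B3LYP-D3(BJ)/def2-SVP in the gas phase that comes to 9.0 kcal/mol. The same path has a reaction energy in electronic energy between the minima at the two ends of the path at B3LYP-D3(BJ)/def2-SVP in the gas phase that comes to 7.4 kcal/mol. The step also has a reaction energy in electronic energy between the separate, relaxed molecules of the two sides at ωB97M-V/def2-TZVP//B3LYP-D3(BJ)/def2-SVP in the gas phase that comes to 16.4 kcal/mol. The blind forecast of 6.0 kcal/mol for the reaction energy in electronic energy between the separate, relaxed molecules of the two sides at ωB97M-V/def2-TZVP//B3LYP-D3(BJ)/def2-SVP in the gas phase was 10.4 kcal/mol too low.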